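Question: which bonds change in this step, between which atoms, and what barrier does the step have? The groups at the reacting atoms can be read from the reaction as drawn, `[BH3-:9][NH3+:5].C1CC1[CH:4]=[O:3]>>[BH2:9][NH2:5].C1CC1[CH2:4][OH:3]`. The step drawn here, read from left to right, is a transfer of two hydrogens from an amine borane to a carbonyl group.

One reactant, `[BH3-:9][NH3+:5]`, is ammonia borane. Boron B9 and nitrogen N5 are joined by a single bond, with a formal negative charge on B9 and a formal positive charge on N5. B9 carries three hydrogens, H9 among them, and N5 carries three hydrogens, H5 among them. Neither B9 nor N5 bears a carbon group.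

The other reactant, `[O:3]=[CH:4]C1CC1`, is an aldehyde and is neutral as drawn. Its carbonyl carbon C4 is double-bonded to oxygen O3, and C4 also bears one hydrogen and a cyclopropyl group. O3 bears nothing beyond C4. The cyclopropyl group is a ring of three carbons, and none of its bonds stands among those that change.

Two bonds break and two form in the same step. On the nitrogen side, N5-H5 breaks and O3-H5 forms. On the boron side, B9-H9 breaks and C4-H9 forms. C4-O3 drops to a single bond. B9-N5 is drawn as a single bond on both sides of the arrow.

The products are `[BH2:9][NH2:5]` and `[OH:3][CH2:4]C1CC1`. In the first, B9 and N5 each bear two hydrogens and the formal charges are gone. In the second, C4 bears a new hydrogen, the former H9, and O3 is now a hydroxyl oxygen bearing the former H5.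

Electronic energies in the gas phase, barriers from the separated molecules; both levels on geometries from B3LYP-D3(BJ)/def2-SVP.

At M06-2X/def2-TZVP this step's barrier is 5.3 kcal/mol, at ωB97M-V/def2-TZVP 7.4 kcal/mol: a move by +2.1 kcal/mol.

Eight of ten of the 34 steps of its class computed alike show a move between +1.7 kcal/mol and +2.3 kcal/mol, with a median of +2.1 kcal/mol: this step lies inside that span.

A next step of this class computed alike: its barrier at M06-2X/def2-TZVP plus the class's median, give or take 0.4 kcal/mol, is what to expect at ωB97M-V/def2-TZVP: it held in eight of ten or more of these steps.

Tried on this step: 7.4 kcal/mol expected, 7.4 kcal/mol found at ωB97M-V/def2-TZVP: off by 0.0 kcal/mol, inside the allowance.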